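Bonds to make and break in `CC(=O)[C:2](=[O:1])[NH2:3].C[CH2:10][OH:8]>>C[CH:10]=[O:8].CC(=O)[CH:2]([OH:1])[NH2:3]`: H10-C2 and H8-O1 form, C10-H10 and O8-H8 break. This step is classed by the bonds that change in it: a carbon-hydrogen bond forms, a hydrogen-oxygen bond forms, a carbon-hydrogen bond breaks, a hydrogen-oxygen bond breaks, a carbon-oxygen single bond becomes a double bond and a carbon-oxygen double bond becomes a single bond; the other members are steps that start from two molecules, taken from a public data set and computed anew, that share this pattern. In the steps of one class the same bonds change and the same ones share an atom; the members have at most 9 non-hydrogen atoms.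

One reactant, `CC(=O)[C:2]([NH2:3])=[O:1]`, is a primary amide with an acetyl group on its carbonyl carbon: C2 carries the double-bonded O1, the amino nitrogen N3 with its two hydrogens, and the acetyl carbon. The other reactant, `C[CH2:10][OH:8]`, is ethanol: C10 carries a methyl group, O8, H10 and one further hydrogen, and O8 carries H8. C10-O8 rises to a double bond and C2-O1 drops to a single bond. At the saddle point six of the seven named atoms form a ring, namely C2, O1, H8, O8, C10 and H10, and N3 lies outside it. In the acetaldehyde product, `C[CH:10]=[O:8]`, C10 bears the methyl group, one hydrogen and the double-bonded O8. In the other product, `CC(=O)[CH:2]([NH2:3])[OH:1]`, C2 has four single bonds: to the former H10, to the hydroxyl oxygen O1 with the former H8 on it, to the amino nitrogen and to the acetyl carbon.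

Counted from the separated molecules: electronic energies, gas phase, geometries from B3LYP-D3(BJ)/def2-SVP throughout. +1.1 kcal/mol: by so much this step's barrier moves from M06-2X/def2-TZVP, 38.4 kcal/mol, to ωB97M-V/def2-TZVP, 39.5 kcal/mol. Among the 30 steps of its class computed alike the median move is +1.1 kcal/mol; between +0.3 kcal/mol and +1.7 kcal/mol lie eight of ten: this step lies inside that span. For a next step of this class computed alike, add the class's median to its barrier at M06-2X/def2-TZVP and allow 0.8 kcal/mol either way for the barrier at ωB97M-V/def2-TZVP: the sum lay that near in eight of ten or more of the steps counted. Left as it stands, this step's 38.4 kcal/mol at M06-2X/def2-TZVP lies 1.1 kcal/mol from its barrier at ωB97M-V/def2-TZVP; once the median is added the distance is 0.0 kcal/mol (the sum: 39.5 kcal/mol): within the allowance. The 30 steps counted include this step.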